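The forecaster had the drawn structures, the list of bonds that change, and nothing from the calculation: no geometry, no energy. What the drawings show is this. The reactant `[CH3:10][CH2:2][CH:6]([NH2:9])[NH2:1]` is a three-carbon chain whose carbon C6 carries two amino groups and the hydrogen H6. On the product side stand three molecules: `[NH2+:9]=[C-:6][NH2:1]`, `[CH2:10]=[CH2:2]` and `[H][H]`. Three bonds break, namely C6-H6, C10-H10 and C6-C2. One bond forms, H10-H6. The reacting atoms H10, C10, C2, C6 and H6 form a ring of five atoms at the transition state.

The forecaster reasoned that the two amino groups would steady the two-coordinate carbon left at C6 by lending it their lone pairs. It thought that this help would not pay for breaking three bonds while only one new bond is made. The reaction was therefore expected to cost a great deal of energy, and the barrier was expected to be very high. The forecaster argued that H10 and H6 sit far apart in the reactant, so that both bonds from carbon to hydrogen would have to stretch a good deal before the two hydrogens could help each other. From this it expected C10-H10 to be clearly stretched at the saddle point and H10-H6 to be close to its final length. The forecaster concluded that the transition state would look like the products and would be late.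

The RGD1 data set reports no path followed from this saddle point at a DFT level; it assigned the saddle point to this reaction with a trained classifier. The saddle point and the energies are the set's: electronic energies at B3LYP-D3/TZVP in the gas phase, each side as the set optimised it, each molecule on its own. Ours, at B3LYP-D3(BJ)/def2-SVP on the set's geometries, are the bond orders (Wiberg, IAO basis) and the IAO charges.

The geometry comes before the energies. For the new bond between the two hydrogens, the optimised saddle point has an H10-H6 distance of 0.93 Å at the transition state. On that distance, the forecast of 0.95 Å for H10-H6 is 0.02 Å longer than the calculated value and counts as a hit. The hydrogen H10 is leaving the methyl carbon, and the structure shows a C10-H10 distance of 1.73 Å. Here the forecast of 1.55 Å for C10-H10 is 0.18 Å shorter than the calculated value. The other two breaking bonds complete the ring: the calculation finds a C6-H6 distance of 1.49 Å and a C6-C2 distance of 2.27 Å.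

Bond orders tell how much bonding is left in each contact. The ring holds a bond order of 0.53 for H10-H6, a bond order of 0.29 for C10-H10 and a bond order of 0.34 for C6-C2. The carbon pair that becomes the alkene shows a bond order of 1.57 for C2-C10. The two bonds from C6 to nitrogen come out alike, with a bond order of 1.33 for C6-N9 and a bond order of 1.33 for C6-N1. As a share of the whole change, the four forming and breaking bonds have made 61% of their change in bond order on average. As for where the saddle point lies between the two sides, the blind forecast that the transition state would be late holds: this is a late transition state.

Now the energies. Splitting the reactant into its three products comes with a 66.5 kcal/mol reaction energy. For the back reaction there is a reverse barrier above the separate products that comes to 26.6 kcal/mol. In the forward direction the computed saddle point gives a 93.1 kcal/mol barrier above the reactant. Against this number, the blind forecast of 97.0 kcal/mol for the barrier lies 3.9 kcal/mol over the calculated value.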